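Which bonds change in this step, and what is its reaction energy?

Let us take it slowly, starting from the drawing: `C[N+:5](=[CH2:7])[C-:1](C#N)[C:9](C1CCCC1)=[O:6]>>C[N:5]1[CH2:7][O:6][C:9](C2CCCC2)=[C:1]1C#N`. As drawn, from left to right, this step is a ring closure of an acyl azomethine ylide to a 4-oxazoline.

On the left stands one open-chain molecule, with a formal plus on N5 and a formal minus on C1. The methyl group sits on N5, the cyano group on C1 and the cyclopentyl group on C9. C7 is a methylene end, double-bonded to the nitrogen. C9 and O6 make up a carbonyl group, and C1 stands right next to its carbon. The drawing of this molecule has no ring apart from the cyclopentyl group.

On the right stands one molecule as well, and no atom in it carries a formal charge. It contains a new five-membered ring that holds one nitrogen and one oxygen.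

One bond is new on the product side: C7-O6 forms, joining the methylene carbon to the carbonyl oxygen. Nothing breaks outright, and what is gone is the second bond of two double bonds. N5-C7 drops to a single bond. C9-O6 drops to a single bond. C1-C9 rises to a double bond, and this is the carbon-carbon double bond of the new ring.

In this class one molecule becomes another; the geometries, the harmonic frequencies and the energies all come from one level, B3LYP-D3(BJ)/def2-SVP in the gas phase; for both reaction energies the reactant side's energy is taken off the product side's: a difference between the reactant and the product, each at its lowest located minimum; 298.15 K, every species an ideal gas at 1 atm; the entropy term means minus the temperature times the entropy of the product side less that of the reactant side, so lost entropy shows as a plus. The correction of this step is +2.8 kcal/mol: its reaction energy is -2.3 kcal/mol in electronic energy and 0.5 kcal/mol in free energy. The correction splits into +0.6 kcal/mol from zero-point energy and thermal enthalpy and +2.2 kcal/mol from the entropy term. For the 17,607 computed steps of whatever class in which one molecule becomes another, the largest with 26 non-hydrogen atoms, +0.1 kcal/mol is the median correction, and from -1.6 kcal/mol to +3.1 kcal/mol lie four in five; so the rule by the count of molecules reads, for a step of no known class: its electronic reaction energy unchanged, with 3.0 kcal/mol as the margin. In this class by itself 55 steps are counted: a median correction of +1.3 kcal/mol, with four in five from +0.8 kcal/mol to +1.8 kcal/mol; the step told here stands over that range. The reaction energy in free energy of a further step of this class is estimated as its electronic reaction energy plus 1.3 kcal/mol, the margin being 0.5 kcal/mol (how far that range reaches from its median: at least four in five of the counted steps stay within that margin); both margins are on the correction between the two kinds of energy, neither on the level's own error. Worked on this step, the rule by the count of molecules keeps -2.3 kcal/mol; the calculation has 0.5 kcal/mol; the two lie 2.8 kcal/mol apart, inside the count's margin of 3.0 kcal/mol. Worked with the class's median, -2.3 kcal/mol plus 1.3 kcal/mol comes to -1.0 kcal/mol, which lies 1.5 kcal/mol from the computed 0.5 kcal/mol, outside the class's margin of 0.5 kcal/mol; on this step the class's rule is the closer of the two. On the same geometries the more reliable ωB97M-V/def2-TZVP gives this step an electronic reaction energy of -7.9 kcal/mol. In free energy that makes -5.1 kcal/mol, which is downhill, not uphill.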